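The bonds to be made and broken can be read straight off the drawing, `C[C:7](=O)[O:9]/[CH:4]=[C:6](/C1OCCO1)[C:5](C)=[O:1]>>C[C:7](=O)[O:1]/[C:5](C)=[C:6](/C1OCCO1)[CH:4]=[O:9]`: O1-C7 forms and O9-C7 breaks. As drawn, from left to right, this step is a 1,5-shift of an acyl group between the two oxygens of an enol ester of a 1,3-dicarbonyl compound.

I read the left side from the group that travels. It is an acetyl group: C7 carries a methyl group and a carbonyl oxygen, and its remaining bond runs to O9. O9 in turn sits on C4, an alkene carbon with one hydrogen, and C4 is double-bonded to C6. C6 carries two groups, the ketone carbon C5 and an acetal carbon. C5 holds a methyl group and is double-bonded to O1. So the starting material is an enol acetate on one side of C6 and a methyl ketone on the other.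

The right side has the same skeleton, read the other way round. The acetyl group now sits on O1, and C5, with its methyl group and O1, has become the enol carbon. C4, with its hydrogen and O9, has become an aldehyde carbon.

Moving the acetyl group also demands four changes along the chain O9, C4, C6, C5, O1. C5-C6 rises to a double bond. C4-O9 rises to a double bond. O1-C5 drops to a single bond. C6-C4 drops to a single bond.

The acetal is a five-membered ring of three carbons and two oxygens, and none of its bonds stands among those that change. It stays on C6 on both sides of the reaction, so the central carbon of the chain bears this ring throughout. The methyl group on C5 and the hydrogen on C4 also stay where they are.

The two oxygens that exchange the acetyl group have different neighbours. O9 is attached to a carbon bearing a hydrogen, and O1 to a carbon bearing a methyl group. The acetyl group leaves the first of these positions and arrives at the second.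

How far along its path does the saddle point of this step lie?

At B3LYP-D3(BJ)/def2-SVP in the gas phase: electronic energies, counted from the minimum at the reactant end of the path; a bond's progress is the share made of its change in Wiberg bond order between the path's two ends. 13.0 kcal/mol up to the saddle point, +2.2 kcal/mol from end to end of the path. The saddle point has O1-C7 at 1.72 Å (bond order 0.49) and O9-C7 at 1.76 Å (bond order 0.45). At the saddle point the two forming and breaking bonds have come 52% of their way on the mean; its class, 192 steps computed alike, has a median of 50%, with eight of ten from 49% to 51%: this step lies at the upper edge of that span, within a point of its end. Halved at the median of their reaction energies, +0.3 kcal/mol, these steps show a median of 50% at the saddle points of the half with the lower reaction energies and of 51% in the other half: within a point of each other: in this class the two halves do not part; this step is of the half with the higher reaction energies. Its class beside two others computed alike, in the order of their median reaction energies; each gives that median and the median of how far the bonds have come at the saddle points: a 1,3-dipolar cycloaddition of a diazo compound to an alkyne, 252 steps: -44.3 kcal/mol, 26%; a transfer of two hydrogens from an amine borane to a carbonyl group, 166 steps: -16.4 kcal/mol, 38%; this step's class, 192 steps: +0.3 kcal/mol, 50%. In this step's class the bonds have come within one point of the class's median in eight of ten or more of the steps: so much to allow for on a next step of the class.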